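`C[N:2](C)C.C/C=C/[CH2:9][Br:5]`

Three methyl groups sit on N2. C9 is a methylene carbon with Br5 on one side and a carbon of a trans double bond on the other, and the far end of that double bond carries a methyl group. The step as drawn is `C[N:2](C)C.C/C=C/[CH2:9][Br:5]>>C/C=C/[CH2:9][N+:2](C)(C)C.[Br-:5]`. The N2-C9 bond forms and the C9-Br5 bond breaks, so two neutral molecules give a cation and a bromide anion.

As drawn, from left to right, this step is a Menshutkin reaction (an amine with an alkyl halide).

How high should the barrier be? The forecaster reasoned that the neighbouring double bond would ease the passage at C9 through overlap of its pi system with the forming and breaking bonds. It thought that bromide would be a good leaving group. The forecaster judged that the methyl groups on N2 would hinder the approach to C9 moderately. It expected a barrier in the usual range for an amine and an activated primary halide in a polar solvent.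

And what should the whole step release? The forecaster reasoned that solvation of the cation, and above all of the small bromide anion, would carry the step downhill. It argued that the new N2-C9 bond would be strong against the lost C9-Br5 bond. It expected the separated products to lie below the separated reactants.

So how high is the saddle point? What follows is electronic energy at ωB97M-V/def2-TZVP on geometries from B3LYP-D3(BJ)/ma-def2-SVP (with p functions on hydrogen) in a conductor-like polarizable continuum model of acetonitrile wherever nothing else is named, with each barrier counted from the separated molecules; the geometries were optimised in that medium too. The calculation finds a 6.7 kcal/mol barrier in electronic energy above the separated molecules at ωB97M-V/def2-TZVP//B3LYP-D3(BJ)/ma-def2-SVP (with p functions on hydrogen) in a conductor-like polarizable continuum model of acetonitrile. The blind forecast of 18.0 kcal/mol for the barrier in electronic energy above the separated molecules at ωB97M-V/def2-TZVP//B3LYP-D3(BJ)/ma-def2-SVP (with p functions on hydrogen) in a conductor-like polarizable continuum model of acetonitrile lies 11.3 kcal/mol over the calculated value.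

What happens to that barrier as the kind of energy changes? Zero-point energy is the vibrational energy that a molecule keeps even at its lowest vibrational level, and a bare electronic energy leaves it out. With that term included, the step carries a 7.2 kcal/mol barrier in electronic energy with zero-point energy above the separated molecules at ωB97M-V/def2-TZVP//B3LYP-D3(BJ)/ma-def2-SVP (with p functions on hydrogen) in a conductor-like polarizable continuum model of acetonitrile. Enthalpy is the next kind, and here the step has a 7.4 kcal/mol barrier in enthalpy above the separated molecules at ωB97M-V/def2-TZVP//B3LYP-D3(BJ)/ma-def2-SVP (with p functions on hydrogen) in a conductor-like polarizable continuum model of acetonitrile.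

Going from electronic energy to free energy (harmonic, 1 atm) at B3LYP-D3(BJ)/ma-def2-SVP (with p functions on hydrogen) in a conductor-like polarizable continuum model of acetonitrile raises the barrier, counted from the separated molecules, by 10.8 kcal/mol. The harmonic treatment gives the step a 17.5 kcal/mol barrier in free energy (harmonic, 1 atm) above the separated molecules at ωB97M-V/def2-TZVP//B3LYP-D3(BJ)/ma-def2-SVP (with p functions on hydrogen) in a conductor-like polarizable continuum model of acetonitrile. Treating the low modes apart gives it an 18.5 kcal/mol barrier in free energy (low modes after Grimme, 1 atm) above the separated molecules at ωB97M-V/def2-TZVP//B3LYP-D3(BJ)/ma-def2-SVP (with p functions on hydrogen) in a conductor-like polarizable continuum model of acetonitrile.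

The standard state is the last choice to settle. The harmonic modes now give a 15.6 kcal/mol barrier in free energy (harmonic, 1 M) above the separated molecules at ωB97M-V/def2-TZVP//B3LYP-D3(BJ)/ma-def2-SVP (with p functions on hydrogen) in a conductor-like polarizable continuum model of acetonitrile. The treated low modes give a 16.6 kcal/mol barrier in free energy (low modes after Grimme, 1 M) above the separated molecules at ωB97M-V/def2-TZVP//B3LYP-D3(BJ)/ma-def2-SVP (with p functions on hydrogen) in a conductor-like polarizable continuum model of acetonitrile. Going from electronic energy to free energy (low modes after Grimme, 1 M) at B3LYP-D3(BJ)/ma-def2-SVP (with p functions on hydrogen) in a conductor-like polarizable continuum model of acetonitrile raises the barrier, counted from the separated molecules, by 9.9 kcal/mol.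

Where does the step lead? The step shows a reaction energy in electronic energy between the minima at the two ends of the path at B3LYP-D3(BJ)/ma-def2-SVP (with p functions on hydrogen) in a conductor-like polarizable continuum model of acetonitrile that comes to -29.9 kcal/mol. It also shows a reaction energy in electronic energy between the minima at the two ends of the path at ωB97M-V/def2-TZVP//B3LYP-D3(BJ)/ma-def2-SVP (with p functions on hydrogen) in a conductor-like polarizable continuum model of acetonitrile that comes to -29.2 kcal/mol. It further has a reaction energy in electronic energy between the separate, relaxed molecules of the two sides at ωB97M-V/def2-TZVP//B3LYP-D3(BJ)/ma-def2-SVP (with p functions on hydrogen) in a conductor-like polarizable continuum model of acetonitrile that comes to -26.4 kcal/mol. For the energy of the whole step, the blind forecast of -10.0 kcal/mol for the reaction energy in electronic energy between the separate, relaxed molecules of the two sides at ωB97M-V/def2-TZVP//B3LYP-D3(BJ)/ma-def2-SVP (with p functions on hydrogen) in a conductor-like polarizable continuum model of acetonitrile lies 16.4 kcal/mol over the calculated value.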